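`COC(=O)C[N+:3](=[CH2:9])[O-:5].FC(F)[C:8]#[CH:1]>>COC(=O)C[N:3]1[CH2:9][C:8](C(F)F)=[CH:1][O:5]1`

`COC(=O)C[N+:3](=[CH2:9])[O-:5].N#CC[C:8]#[CH:1]>>COC(=O)C[N:3]1[CH2:9][C:8](CC#N)=[CH:1][O:5]1`

One class holds both reactions shown: taken from left to right as drawn, either one is a 1,3-dipolar cycloaddition of a nitrone to an alkyne.

Same nitrone on the left of both: N3 carries a double bond to the methylene carbon C9, a single bond to O5 and a side chain ending in the methyl ester, with a formal plus charge on N3 and a formal minus charge on O5. Its partner is a terminal alkyne, C8 triple-bonded to C1, with a hydrogen on C1. In the difluoromethyl member C8 bears the difluoromethyl group; in the cyanomethyl member C8 bears the cyanomethyl group. That is the one change. Right-hand side of each: a single neutral molecule, a five-membered ring running N3, C9, C8, C1, O5. New bonds: C9-C8 forms and O5-C1 forms, and these close the ring. C9-N3 drops to a single bond. C8-C1 is a double bond on the right-hand side. No bonded pair of atoms comes apart, and the formal charges on N3 and O5 are gone. The varied group sits directly on C8 on both sides, an atom whose bonds change. In the difluoromethyl member both fluorines stand on the carbon attached to C8; in the cyanomethyl member a methylene carbon stands between C8 and the cyano group.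

Reactants and products keep the structures optimised at B3LYP-D3(BJ)/def2-SVP, at whichever level their energy is computed; the four reaction energies are electronic energies, computed for the gas phase; which member has the lower, that is the more negative, reaction energy is said only for differences above 1.0 kcal/mol; either member's reaction energy is a difference between the separate, relaxed molecules of the two sides: right-hand side less left-hand side.

The difluoromethyl member's reaction energy at B3LYP-D3(BJ)/def2-SVP amounts to -60.7 kcal/mol, the cyanomethyl member's to -57.3 kcal/mol, so that the difluoromethyl member lies 3.4 kcal/mol lower.

For the reaction energy at ωB97M-V/def2-TZVP the calculation returns -59.2 kcal/mol for the difluoromethyl member and -56.7 kcal/mol for the cyanomethyl member: the difluoromethyl member is lower in reaction energy by 2.5 kcal/mol.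

Run the cyanomethyl member's reaction forwards and the difluoromethyl member's backwards, on paper: the energy of that exchange is the cyanomethyl member's reaction energy less the difluoromethyl member's.

As the level changes, the difluoromethyl member's reaction energy shifts by +1.5 kcal/mol, the cyanomethyl member's by +0.6 kcal/mol; the difference reads +3.4 kcal/mol at B3LYP-D3(BJ)/def2-SVP and +2.5 kcal/mol at ωB97M-V/def2-TZVP and so changes by 0.9 kcal/mol.

For this class the count runs over 293 pairs, which draw on 297 reactions: signs aside, the median is 0.9 kcal/mol for a reaction energy's shift and 0.7 kcal/mol for a difference's change, and 1.9 kcal/mol bounds the change in eight pairs out of ten; 188 pairs can be ranked at B3LYP-D3(BJ)/def2-SVP, and at ωB97M-V/def2-TZVP the ranking is unchanged in 174, reversed in none and lost, as too close, in 14; this pair is part of that count.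

For a pair of the class that was not counted, estimate the difference at ωB97M-V/def2-TZVP by the one at B3LYP-D3(BJ)/def2-SVP; eight times out of ten the two lie within 1.9 kcal/mol; in 174 of the 188 ranked pairs the lower member stays the same; single reaction energies are shifted more, but less than twice as much: 0.9 kcal/mol against 0.7 kcal/mol in the median; the 1.9 kcal/mol reflects how the differences scatter, not how accurate either level is.

Held against that rule, this pair's difference changes by 0.9 kcal/mol, within the rule's 1.9 kcal/mol; and the difluoromethyl member keeps the lower reaction energy from B3LYP-D3(BJ)/def2-SVP to ωB97M-V/def2-TZVP.

How often such an estimate holds was counted on some computed cases of the class; for further cases it may hold less often.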